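`O=[c:3]1[o:4][c:6](-c2ccc(Cl)cc2)[n:9][s:5]1>>O=[C:3]=[O:4].Clc1ccc([C:6]#[N+:9][S-:5])cc1`

`O=[c:3]1[o:4][c:6](-c2ccccc2Cl)[n:9][s:5]1>>O=[C:3]=[O:4].Clc1ccccc1[C:6]#[N+:9][S-:5]`

Taken from left to right as drawn, each of the two reactions is a loss of carbon dioxide from a 1,3,4-oxathiazol-2-one to a nitrile sulfide.

In both reactions the left-hand side is one neutral molecule with a five-membered ring. The ring atoms are, in order, C3, O4, C6, N9 and S5, and C3 carries an exocyclic oxygen. The right-hand side of both reactions holds two molecules: carbon dioxide, made up of C3, O4 and the exocyclic oxygen, and a nitrile sulfide, an open chain of C6, N9 and S5 with a formal positive charge on N9 and a formal negative charge on S5. Two ring bonds are gone on the right-hand side: C6-O4 breaks and S5-C3 breaks. No new bond joins atoms that stand apart on the left-hand side. C3-O4 rises to a double bond, and C6-N9 is drawn as a triple bond on the right-hand side. The one change from member to member is the place of the chlorine on the phenyl group, and that group is bound to C6, an atom whose bonds change, on both sides. In the 4-chlorophenyl member the chlorine stands on the ring carbon opposite the one bound to C6. In the 2-chlorophenyl member it stands on the ring carbon next to that one. In both members the chlorine itself is further off from the atoms whose bonds change, on no such atom and next to none.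

For both members the reaction energy is taken between the separate, relaxed molecules of the two sides, right-hand side less left-hand side; two reaction energies within 1.0 kcal/mol of each other are too close to call; otherwise the more negative one is named as the lower; neither the kind of energy nor the level changes: each number is an electronic reaction energy at B3LYP-D3(BJ)/def2-SVP; the same structures, those optimised in the gas phase, are used in both media.

For the reaction energy in the gas phase the calculation returns 14.8 kcal/mol for the 4-chlorophenyl member and 10.4 kcal/mol for the 2-chlorophenyl member, so that the 2-chlorophenyl member lies 4.4 kcal/mol lower.

Taken in a conductor-like polarizable continuum model of acetonitrile, the reaction energy is 12.4 kcal/mol in the 4-chlorophenyl member's case and 8.6 kcal/mol in the 2-chlorophenyl member's: the 2-chlorophenyl member is lower in reaction energy by 3.8 kcal/mol.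

The difference, the 2-chlorophenyl member's reaction energy less the 4-chlorophenyl member's, is what a formal exchange would cost or give: the 2-chlorophenyl member's reaction forwards together with the 4-chlorophenyl member's backwards.

As the medium changes, the 4-chlorophenyl member's reaction energy shifts by -2.4 kcal/mol, the 2-chlorophenyl member's by -1.8 kcal/mol; the difference was -4.4 kcal/mol and becomes -3.8 kcal/mol: a change of 0.6 kcal/mol.

The count for this class covers 189 pairs built from 157 reactions: the median shift of a reaction energy is 2.4 kcal/mol in size, the median change of a difference 0.3 kcal/mol; eight in ten differences change by 0.8 kcal/mol or less; a lower member can be named in the gas phase in 50 pairs: in the conductor-like model of acetonitrile the same member is lower in 33, the other in none, and the call is too close in 17; the pairs counted for the class include this pair.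

If a pair is a new one of this class, take the difference as it stands in the gas phase and use that value in the conductor-like model of acetonitrile: eight pairs out of ten stay within 0.8 kcal/mol; the lower member stays the lower in 33 of 50 pairs that can be ranked; for a single reaction energy the median shift is 2.4 kcal/mol: at least twice a difference's 0.3 kcal/mol; agreement between the two settings is counted; the accuracy of the continuum model is a separate matter.

Carried over unchanged, this pair's difference would be off by 0.6 kcal/mol, within the 0.8 kcal/mol allowed; the ranking is the same both times: the 2-chlorophenyl member lies lower in the gas phase and in the conductor-like model of acetonitrile.

How often such an estimate holds was counted on some computed cases of the class; for further cases it may hold less often.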